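Student: In the step `[H]/N=[C:1](\C[NH:8][CH2:4][OH:7])[CH:3]=C>>[O:7]=[CH2:4].[H]/N=[CH:1]\C[NH:8][CH:3]=C`, which bonds move at which point of the path, and how high is the climb?

Let us begin with the drawn reactant, `[H]/N=[C:1](/[CH:3]=C)C[NH:8][CH2:4][OH:7]`. C1 is the imine carbon. It bears three things: the imine nitrogen, the vinyl group through C3, and a methylene group that links it to the amine nitrogen N8. N8 in turn carries a hydrogen and the hydroxymethyl group, in which C4 is bonded to O7 and O7 to H7. The products are `[CH2:4]=[O:7]` and `[H]/N=[CH:1]\C[NH:8][CH:3]=C`. Reading one side against the other, C1-H7 forms and N8-C3 forms. O7-H7 breaks, C4-N8 breaks and C1-C3 breaks. The vinyl group therefore passes from carbon to nitrogen, the hydroxyl hydrogen passes to the imine carbon, and C4 leaves with O7, where C4-O7 rises to a double bond. The reacting atoms form a ring of six atoms at the transition state.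

What would one say from the structures alone? A forecaster reasoned that the hydroxyl hydrogen must come near C1 while N8 reaches for C3, and it reasoned that these motions could not all run in register. It therefore expected a barrier above that of ordinary pericyclic steps. The forecaster thought that the hemiaminal end would set the sequence: O7-H7 should stretch earlier, and C4-N8 should give way only afterwards. The forecaster argued that the two new bonds demand the greater part of the geometric change, so the transition state should be late. With the hydrogen moving ahead of the heavy atoms, it expected a path in two stages.

Now we walk along the computed path. Two conventions come beforehand: barriers are counted from the minimum at the reactant end of the path; unless something else is named they are given in electronic energy, in the gas phase, at B3LYP-D3(BJ)/def2-SVP, and bond orders are Wiberg bond orders in the IAO basis.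

Look at the start of the stretch, and there at the contact between N8 and C3 as well as at the hydroxyl group: at 1% of the stretch of the path in which the bonds change the electronic energy at B3LYP-D3(BJ)/def2-SVP in the gas phase is 40.6 kcal/mol above the minimum at the reactant end of the path, with C1-H7 at 2.61 Å (bond order 0.00), N8-C3 at 2.18 Å (0.11), O7-H7 at 0.97 Å (0.85), C4-N8 at 1.45 Å (0.98), C1-C3 at 1.62 Å (0.94).

Where on this stretch is the top? In the calculation, the transition state lies at 43% of the stretch of the path in which the bonds change. The climb to it is a barrier in electronic energy above the minimum at the reactant end of the path at B3LYP-D3(BJ)/def2-SVP in the gas phase that comes to 89.6 kcal/mol. A single-point energy on the same geometry yields a barrier in electronic energy above the minimum at the reactant end of the path at ωB97M-V/def2-TZVP//B3LYP-D3(BJ)/def2-SVP in the gas phase that comes to 91.9 kcal/mol. On the height, the blind forecast of 55.0 kcal/mol for the barrier in electronic energy above the minimum at the reactant end of the path at B3LYP-D3(BJ)/def2-SVP in the gas phase lies 34.6 kcal/mol under the calculated value. The blind forecast that the transition state would be late does not hold: judged by how far the bond changes have come, the transition state is early.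

Next, the sequence of the bonds. For the vinyl shift and the hydrogen, along the path N8-C3 changes before C1-H7, and along the path C1-C3 changes before O7-H7. The forecast that the hydrogen would move ahead of the heavy atoms therefore does not hold for the vinyl shift. The two bonds to H7 can be asked about as a pair: along the path O7-H7 and C1-H7 change together. For the release of the formaldehyde unit, along the path C4-N8 lags behind N8-C3. As to the hydroxyl bond against the hemiaminal bond, the blind forecast that O7-H7 would change before C4-N8 along the path stays open: the calculation does not settle it. Concerning the form of the path as a whole, the forecast that the path would run in two stages does not hold: along the path the bonds change in one stage.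

Finally, go to the product end and look at how far C4 stands from N8 and where H7 now sits: at 99% of the stretch of the path in which the bonds change the electronic energy at B3LYP-D3(BJ)/def2-SVP in the gas phase is 31.1 kcal/mol above the minimum at the reactant end of the path, with C1-H7 at 1.10 Å (bond order 0.90), N8-C3 at 1.43 Å (1.03), O7-H7 at 2.12 Å (0.02), C4-N8 at 2.23 Å (0.18), C1-C3 at 2.74 Å (0.01).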